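Which bonds have to be made and broken when `CCC(C)(C)[C:4]#[CH:8].C[BH:9]C>>CCC(C)(C)[C:4](=[CH2:8])[B:9](C)C` is read from left to right, and what stands on each side?

Two bonds have to be made, C4-B9 and C8-H9, and one has to be broken, B9-H9. As drawn, from left to right, this step is a hydroboration of an alkyne by a free monomeric borane, boron and hydrogen adding to one side over four centres. On the left stand two separate molecules. The first is the terminal alkyne `[CH:8]#[C:4]C(C)(C)CC`, whose carbon-carbon triple bond joins C4 to C8. At C4 sits a quaternary carbon carrying two methyl groups and an ethyl group, and at C8 sits a single hydrogen. The second is dimethylborane, `C[BH:9]C`, in which B9 carries two methyl groups and the one hydrogen H9. On the right stands a single molecule, the alkenylborane `[CH2:8]=[C:4]([B:9](C)C)C(C)(C)CC`. Boron is now attached to C4, the alkene carbon that bears the quaternary carbon, and the former H9 is attached to the terminal carbon C8. The link between C4 and C8 is drawn as a double bond here, where the left side has it drawn as a triple bond. C8 is now a methylene end with two hydrogens, the former H9 and the one it held on the left. B9 holds no hydrogen on the product side: all three of its bonds run to carbon, C4 among them.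

Throughout this class two molecules become one; for both reaction energies the reactant side's energy is taken off the product side's: a difference between the separate, relaxed molecules of the two sides; a single level serves throughout, B3LYP-D3(BJ)/def2-SVP in the gas phase, for geometries and harmonic frequencies too. A correction of +4.5 kcal/mol leads from this step's reaction energy of -47.7 kcal/mol in electronic energy to -43.2 kcal/mol with zero-point energy. Joining two molecules into one turns part of their free motion into vibrations; each vibration holds zero-point energy even at absolute zero, and the product side carries more of that energy. Whatever the class, over 22,029 computed steps in which two molecules become one, the largest with 28 non-hydrogen atoms, +4.5 kcal/mol is the median correction, and from +3.4 kcal/mol to +5.6 kcal/mol lie four in five; so a step of no known class is estimated by its electronic reaction energy plus 4.5 kcal/mol, with 1.1 kcal/mol as the margin. That count is mostly of cycloadditions, though, and a whole class of any kind can lie outside its margin. In this one class 104 steps are counted: median correction +4.4 kcal/mol, four fifths of them between +3.8 kcal/mol and +4.6 kcal/mol; this step's own correction lies inside that range. The finer rule puts the reaction energy with zero-point energy of a further step of the class at its electronic reaction energy plus 4.4 kcal/mol, margin 0.6 kcal/mol, as far as that range reaches from the median; such a margin covers the correction alone and says nothing of how accurate either reaction energy is. For this step the coarser estimate, -43.2 kcal/mol, meets the computed value to the tenth. The class's rule, worked likewise: -47.7 kcal/mol plus 4.4 kcal/mol gives -43.3 kcal/mol, 0.1 kcal/mol from the computed -43.2 kcal/mol, inside the class's margin of 0.6 kcal/mol; the nearer estimate is the coarser one.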